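The question is which bonds change in the step `[CH2:3]=[S+:8][O-:4].O=C/[CH:5]=[CH:1]/C(F)(F)F>>O=C[C@H:5]1[CH2:3][S:8][O:4][C@@H:1]1C(F)(F)F` and how high its barrier is.

Start with the groups on the reacting atoms. In `[CH2:3]=[S+:8][O-:4]` the methylene end C3 is double-bonded to S8, and S8 is single-bonded to O4. S8 bears a formal positive charge and O4 a formal negative one. This gives a chain of three atoms, C3, S8 and O4, with a carbon at one end and an oxygen at the other. C3 bears two hydrogens, and O4 bears no further atom. In `O=C/[CH:5]=[CH:1]/C(F)(F)F` the double bond runs between C5 and C1. C5 bears a formyl group and one hydrogen, and C1 bears a trifluoromethyl group and one hydrogen. The formyl group and the trifluoromethyl group stand trans across that double bond as drawn.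

The product `O=C[C@H:5]1[CH2:3][S:8][O:4][C@@H:1]1C(F)(F)F` shows where each end of the chain goes. C3 is bonded to C5, the carbon with the formyl group, and O4 is bonded to C1, the carbon with the trifluoromethyl group. Going round the drawn ring gives C5, C3, S8, O4 and C1, a ring of five members with sulfur and oxygen adjacent. The formyl group stays on C5 and the trifluoromethyl group stays on C1, and both of these ring carbons are stereocentres as drawn. The carbon-oxygen double bond of the formyl group stands unchanged. S8 and O4 carry no formal charge in the product, and S8 has two single bonds, one to C3 and one to O4. Two bonds form in this step, one from each end of the chain to one alkene carbon. At the transition state the reacting atoms C3, S8, O4, C1 and C5 form a ring of five atoms, and its shape is endo, with the formyl group s-cis to the reacting C5-C1 double bond.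

Each number in a solvent rests on single points at the gas-phase geometries, in electronic energy at B3LYP-D3(BJ)/def2-SVP, and is set against the gas phase; the barrier is counted from the complex of the two partners; up to 0.5 kcal/mol counts as about the same.

The calculation gives the step a barrier of 10.0 kcal/mol in the gas phase.

For acetonitrile, the conductor-like model raises the barrier by 0.4 kcal/mol; SMD lowers it by 0.1 kcal/mol: both count as about the same as in the gas phase.

For toluene, the conductor-like model raises the barrier by 0.2 kcal/mol; SMD lowers it by 0.2 kcal/mol: both count as about the same as in the gas phase.

Acetonitrile and toluene leave the barrier about where the other does, 0.2 kcal/mol apart, both in the conductor-like model.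

By charge is meant the IAO charge.

The labelled atoms as drawn are C3, S8 and O4 of the chain and C5 and C1 of the alkene, and at them C3-C5 forms, O4-C1 forms, C3-S8 drops to a single bond and C5-C1 drops to a single bond.

Signs aside, the labelled atoms bear 0.44 e less charge at the transition state than at the reactant end of the path.

Take 100 steps computed alike whose labelled atoms bear over 0.10 e less charge, signs aside, at the transition state: acetonitrile in the conductor-like model lowers the barrier in 31 of them, leaves it about the same in 35 and raises it in 34; this step is among the 35 with about the same barrier; in SMD acetonitrile leaves this step's barrier about the same. The def2-SVP basis is too small for the bonds of oxidised sulfur. This step's gas-phase barrier is better taken from ωB97M-V/def2-TZVP, which on the same geometries gives 17.6 kcal/mol.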